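Read as drawn, `O=[C:3]=[CH:7]Cl.O=[C:5]=[CH:9]Cl>>O=[C:3]1[C@H:7](Cl)[C:5](=O)[C@@H:9]1Cl` puts one chlorine atom and one hydrogen atom on each of the terminal carbons, C7 and C9, whereas the neighbouring central carbons, C3 and C5, each bear a doubly bonded oxygen atom as their one substituent. As drawn, from left to right, this step is a [2+2] cycloaddition of two ketenes to a cyclobutane-1,3-dione. The two reactants are the same compound, chloroketene, and the labels alone tell them apart: C3 and C7 belong to one molecule, C5 and C9 to the other. Each molecule is a chain of oxygen and two carbons joined by two adjacent double bonds, with the chlorine atom on the terminal carbon. In the reactants, C3 and C5 have two neighbouring atoms apiece, and C7 and C9 have three.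

Two bonds form, and each links the two molecules. C7-C5 joins the chlorine-bearing carbon of one molecule to the central carbon of the other, and C3-C9 joins the central carbon of the first molecule to the chlorine-bearing carbon of the second. The double bonds C7-C3 and C9-C5 each drop to a single bond. The carbon-oxygen double bonds at C3 and C5 stand as double bonds on both sides of the drawing, and every atom of the two reactants ends up in the one product. New in that product is a four-membered carbon ring, running through C3, C7, C5 and C9 in that sequence: C3 and C5 are now ketone carbons with three neighbouring atoms each, and C7 and C9 each bear chlorine, hydrogen and two ring carbons, with a defined configuration drawn at both.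

Gas phase, electronic energies, barriers from the separated molecules; the geometries come from B3LYP-D3(BJ)/def2-SVP. At M06-2X/def2-TZVP this step's barrier is 13.3 kcal/mol, at ωB97M-V/def2-TZVP 13.0 kcal/mol: a move by -0.3 kcal/mol. Among the 99 steps of its class computed alike the median move is -0.4 kcal/mol; between -1.3 kcal/mol and +0.2 kcal/mol lie eight of ten: this step lies inside that span. A small median move, -0.4 kcal/mol: what counts on a next step of this class computed alike is the allowance, 0.9 kcal/mol around the barrier at M06-2X/def2-TZVP with the median added: it held in eight of ten or more of these steps. This step's own sum, 12.9 kcal/mol, misses its barrier at ωB97M-V/def2-TZVP by 0.1 kcal/mol: within the allowance; taken as it is, the barrier at M06-2X/def2-TZVP misses that at ωB97M-V/def2-TZVP by 0.3 kcal/mol; this step is one of the 99 steps counted.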